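`N#Cc1cccc([N:1]=[N+:3]=[N-:6])c1.CN(C)[CH:5]=[CH2:8]`

Notes for later. On the azide, N1 carries the aryl ring, a benzene ring with a cyano group meta to the azide, N3 is the middle nitrogen, and N6 is the bare terminal nitrogen. On the alkene, C5 carries the dimethylamino group and C8 is a bare methylene end. The step as drawn: `N#Cc1cccc([N:1]=[N+:3]=[N-:6])c1.CN(C)[CH:5]=[CH2:8]>>CN(C)[C@@H:5]1[N:6]=[N:3][N:1](c2cccc(C#N)c2)[CH2:8]1`.

As drawn, from left to right, this step is a 1,3-dipolar cycloaddition of an azide to an alkene.

Two bonds form, N1-C8 and N6-C5. The product carries a ring of five atoms.

Now what one would expect from these structures alone. The forecaster reasoned that the dimethylamino group would push density onto C8. It reasoned that the cyano group would lower the azide's accepting orbital. That push-pull matching should make this one of the easier azide additions, with a barrier under that of a plain alkene. Two closed-shell molecules would still have to come together, with the linear azide bending and the alkene carbons pyramidalizing. For the far end of the step, the forecaster reasoned that two pi bonds would be traded for two sigma bonds. It expected a clear release of energy. The azide should give up its own stabilization, and the amino group should trim the gain slightly through lost conjugation with the alkene.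

Time for numbers. One saddle point can be quoted as several correct barriers, so the setting comes first. The setting, unless another is named: electronic energy, ωB97M-V/def2-TZVP//B3LYP-D3(BJ)/def2-SVP, the gas phase, with a barrier measured from the separated molecules.

On the climb itself, the blind forecast of 14.0 kcal/mol for the barrier in electronic energy above the separated molecules at ωB97M-V/def2-TZVP//B3LYP-D3(BJ)/def2-SVP in the gas phase proved 8.9 kcal/mol too low. The calculation gives this step a barrier of 22.9 kcal/mol in electronic energy above the separated molecules at ωB97M-V/def2-TZVP//B3LYP-D3(BJ)/def2-SVP in the gas phase.

Next, the same geometries at other levels. Keeping the structures of the saddle point and of the minima on both sides as B3LYP-D3(BJ)/def2-SVP gave them, the barrier in electronic energy above the separated molecules in the gas phase is 15.5 kcal/mol at B3LYP-D3(BJ)/def2-SVP, 20.1 kcal/mol at B3LYP/6-31G(d), 25.3 kcal/mol at M06-2X/def2-TZVP, 21.0 kcal/mol at ωB97X-D/6-311+G(d,p) and 22.9 kcal/mol at ωB97M-V/def2-TZVP.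

Now the shifts against the level that made the geometries, one at a time. In electronic energy in the gas phase, the change from B3LYP-D3(BJ)/def2-SVP to B3LYP/6-31G(d)//B3LYP-D3(BJ)/def2-SVP raises the barrier, counted from the separated molecules, by 4.6 kcal/mol. Next, in electronic energy in the gas phase, the change from B3LYP-D3(BJ)/def2-SVP to ωB97X-D/6-311+G(d,p)//B3LYP-D3(BJ)/def2-SVP raises the barrier, counted from the separated molecules, by 5.5 kcal/mol. Then, in electronic energy in the gas phase, the change from B3LYP-D3(BJ)/def2-SVP to M06-2X/def2-TZVP//B3LYP-D3(BJ)/def2-SVP raises the barrier, counted from the separated molecules, by 9.8 kcal/mol.

Continuum solvents come last, two models for each of two solvents. At B3LYP-D3(BJ)/def2-SVP, in electronic energy, a conductor-like polarizable continuum model of acetonitrile in place of the gas phase raises the barrier, counted from the separated molecules, by 1.1 kcal/mol. The second model of that solvent comes next: at B3LYP-D3(BJ)/def2-SVP, in electronic energy, the SMD (solvation model based on density) continuum model of acetonitrile in place of the gas phase moves the barrier, counted from the separated molecules, by 0.2 kcal/mol: the two values count as about the same. The other solvent gets the same pair. At B3LYP-D3(BJ)/def2-SVP, in electronic energy, a conductor-like polarizable continuum model of toluene in place of the gas phase moves the barrier, counted from the separated molecules, by 0.6 kcal/mol: the two values count as about the same. Then, at B3LYP-D3(BJ)/def2-SVP, in electronic energy, the SMD (solvation model based on density) continuum model of toluene in place of the gas phase moves the barrier, counted from the separated molecules, by 0.7 kcal/mol: the two values count as about the same.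

Now where the step leads. The blind forecast of -30.0 kcal/mol for the reaction energy in electronic energy between the separate, relaxed molecules of the two sides at ωB97M-V/def2-TZVP//B3LYP-D3(BJ)/def2-SVP in the gas phase proved 0.8 kcal/mol too low, which counts as a hit. The step delivers a reaction energy that comes to -29.2 kcal/mol in electronic energy between the separate, relaxed molecules of the two sides at ωB97M-V/def2-TZVP//B3LYP-D3(BJ)/def2-SVP in the gas phase. The path ends with a reaction energy that comes to -24.2 kcal/mol in electronic energy between the minima at the two ends of the path at ωB97M-V/def2-TZVP//B3LYP-D3(BJ)/def2-SVP in the gas phase. The geometry's own treatment shows a reaction energy that comes to -18.7 kcal/mol in electronic energy between the minima at the two ends of the path at B3LYP-D3(BJ)/def2-SVP in the gas phase.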